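What stands on the atoms of `C[C:4]1=[C:3](c2ccoc2)[N:6](C)[C:1](=[O:2])[C:5]1=O`? The ring has five atoms: N6, C1, C5, C4 and C3, closed by a bond from C3 back to N6. N6 carries a methyl group. C1 carries O2 as a carbonyl oxygen, and C5, bonded to C1, carries a carbonyl oxygen of its own. C4 carries a methyl group, C3 carries a furan ring, and a double bond joins C3 and C4. N6 stands between the carbonyl carbon C1 and the furan-bearing C3, and C1 stands between N6 and C5.

What does the step do to this ring? The step as drawn is `C[C:4]1=[C:3](c2ccoc2)[N:6](C)[C:1](=[O:2])[C:5]1=O>>C[C:4](/[C:3](c1ccoc1)=[N:6]/C)=[C:5]=O.[C-:1]#[O+:2]`. C1 and O2 depart as carbon monoxide, and the ring is open in the other product.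

Which bonds are lost? Both are bonds of C1 inside the ring: N6-C1 breaks, and C1-C5 breaks. Two bonds break, and no bond forms between atoms that were apart in the reactant.

What becomes of the four ring atoms that stay? They now form an open chain, `C/[N:6]=[C:3](/[C:4](C)=[C:5]=O)c1ccoc1`, running N6, C3, C4, C5. N6-C3 rises to a double bond. The nitrogen end of the chain is an imine, with the methyl group still on N6 and the furan ring still on C3. C4-C3 drops to a single bond. C5-C4 rises to a double bond. C5 keeps its oxygen, and the other end of the chain is a ketene, with the methyl group still on C4.

What becomes of the departing pair? The second product is `[C-:1]#[O+:2]`. C1-O2 rises to a triple bond. As drawn, C1 bears a formal negative charge and O2 a formal positive charge, and each of the two products is neutral overall.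

What stays untouched? The furan ring, both methyl groups and the carbon-oxygen bond at C5 are carried through as drawn.

How high is the barrier to this ring opening?

No structure was relaxed in a solvent: each number there rests on single points at the gas-phase geometries and is set against the gas phase; energies are electronic, at B3LYP-D3(BJ)/def2-SVP, the barrier counted from the minimum at the reactant end of the path; 0.5 kcal/mol or less counts as about the same. The calculation finds a barrier of 51.7 kcal/mol in the gas phase.

In the conductor-like model acetonitrile raises the barrier by 5.4 kcal/mol and toluene raises it by 2.8 kcal/mol. In SMD acetonitrile raises the barrier by 7.0 kcal/mol and toluene raises it by 4.6 kcal/mol. For toluene SMD leaves the barrier 1.8 kcal/mol above the conductor-like model's, the larger of the two gaps between the models.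

By charge is meant the IAO charge. The labelled atoms, as drawn, are the carbonyl carbon C1 with its oxygen O2, the ring carbons C3, C4 and C5, and the ring nitrogen N6: N6-C1 and C1-C5 break, N6-C3 and C5-C4 rise to double bonds, C1-O2 rises to a triple bond, and C4-C3 drops to a single bond. Signs aside, the labelled atoms bear about as much charge at the transition state as at the reactant end of the path: within 0.10 e. In every 100 of the 8,461 steps computed alike whose labelled atoms bear about as much charge, signs aside, at the transition state, within 0.10 e, acetonitrile in the conductor-like model lowers the barrier in 54, raises it in 13 and leaves it about the same in 33: this step belongs to the 13 with the higher barrier; in SMD acetonitrile raises this step's barrier.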